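A: Start from the reactant as drawn, `C[C:9](C)=[N:8][CH:3]=[N+:6]=[CH-:4]`. C9 carries two methyl groups and is doubly bonded to N8. N8 is singly bonded to C3, a carbon with one hydrogen. C3 is doubly bonded to N6, which bears the formal positive charge, and N6 is doubly bonded to the terminal C4, a carbon with one hydrogen and the formal negative charge.

B: So the chain runs C9, N8, C3, N6, C4, and the two ends are both carbon. What does the product look like?

A: `C[C:9]1(C)[CH:4]=[N:6][CH:3]=[N:8]1`. C9 still holds its two methyl groups, and it is now joined to C4 as well. The drawn molecule is a ring of five atoms with no formal charges.

B: Then the bond list. C9-C4 forms, and that is the only new bond. What about the rest of the chain?

A: As drawn, C9-N8 drops to a single bond and C3-N8 rises to a double bond. C3-N6 drops to a single bond. The reacting atoms form a ring of five atoms at the transition state.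

B: My questions, then. Where on the path does the transition state lie? How high is it? Do the bonds change in one go or in separate stages? And how long is the distance between the two carbon ends at each point we look at?

A: Two conventions are needed for that. For energies, the level is B3LYP-D3(BJ)/def2-SVP in the gas phase and the energies are given in electronic energy, unless something else is named; a barrier is counted from the minimum at the reactant end of the path. For the bonding, the charges are IAO charges and the bond orders are of Wiberg's kind, in the IAO basis.

B: Take a point close to the reactant end. Where do the two carbon ends stand there?

A: In the calculation, at 2% of the stretch of the path in which the bonds change the electronic energy at B3LYP-D3(BJ)/def2-SVP in the gas phase is 9.4 kcal/mol above the minimum at the reactant end of the path, with C9-C4 at 2.89 Å (bond order 0.12).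

B: Now the top of the path. Where is it?

A: On the computed path the transition state lies at 26% of the stretch of the path in which the bonds change. By the bonding measure, judged by how far the bond changes have come, the transition state is early.

B: And its height?

A: The saddle point stands for a 12.0 kcal/mol barrier in electronic energy above the minimum at the reactant end of the path at B3LYP-D3(BJ)/def2-SVP in the gas phase. Single-point energies on the same geometries give a 10.4 kcal/mol barrier in electronic energy above the minimum at the reactant end of the path at ωB97M-V/def2-TZVP//B3LYP-D3(BJ)/def2-SVP in the gas phase.

B: Next, the sequence question. Four bonds are on the list. Is there any separation among them?

A: Along the path the bonds change in one stage. For the new bond itself, C9-C4 is half changed at 51% of the stretch of the path in which the bonds change.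

B: Then look beyond that mark, on the product side. The thing to watch is again the contact between the dimethyl carbon and the former terminal carbon, and the energy that goes with it.

A: There, at 75% of the stretch of the path in which the bonds change the electronic energy at B3LYP-D3(BJ)/def2-SVP in the gas phase is 10.4 kcal/mol below the minimum at the reactant end of the path, with C9-C4 at 1.94 Å (bond order 0.76).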